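`FC(F)(F)[C:5]#[N+:2][O-:9].CC(C)/[CH:1]=[CH:3]/[N+](=O)[O-]`

Let us begin with the bonds. C5-C3 forms and O9-C1 forms; these are the two new bonds, and you can find their atoms in `FC(F)(F)[C:5]#[N+:2][O-:9].CC(C)/[CH:1]=[CH:3]/[N+](=O)[O-]>>CC(C)[C@@H:1]1[O:9][N:2]=[C:5](C(F)(F)F)[C@H:3]1[N+](=O)[O-]`. C5 carries the trifluoromethyl group and is tied to N2, which in turn holds O9. C1 carries the isopropyl group, and C3 carries the nitro group. What happens to the bonds already there? C5-N2 drops to a double bond, and C3-C1 drops to a single bond. C5, N2 and O9 come from one molecule, C1 and C3 from the other, so a ring closes. How large is it at the saddle point? The reacting atoms form a ring of five atoms.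

Now you want to know how high the barrier is. Is there only one number for it? What does the same saddle point give when you keep the geometries and change the level of theory? What does a surrounding medium do to it? Before any number, you need a convention: barriers are counted from the separated molecules; unless something else is named they are given in electronic energy, in the gas phase, at ωB97M-V/def2-TZVP//B3LYP-D3(BJ)/def2-SVP.

With that settled, you can put the levels next to each other: on the geometries optimised at B3LYP-D3(BJ)/def2-SVP, the saddle point's and those of the minima on both sides, the barrier in electronic energy above the separated molecules in the gas phase comes to 6.6 kcal/mol at B3LYP-D3(BJ)/def2-SVP, 13.3 kcal/mol at B3LYP/6-31G(d), 10.6 kcal/mol at B3LYP-D3(BJ)/def2-TZVP, 14.3 kcal/mol at M06-2X/def2-TZVP and 11.4 kcal/mol at ωB97M-V/def2-TZVP.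

How does each of these stand against the level that produced the geometries? Take them one at a time. As the calculation has it, in electronic energy in the gas phase, the change from B3LYP-D3(BJ)/def2-SVP to B3LYP/6-31G(d)//B3LYP-D3(BJ)/def2-SVP raises the barrier, counted from the separated molecules, by 6.8 kcal/mol. With the functional kept, in electronic energy in the gas phase, the change from B3LYP-D3(BJ)/def2-SVP to B3LYP-D3(BJ)/def2-TZVP//B3LYP-D3(BJ)/def2-SVP raises the barrier, counted from the separated molecules, by 4.0 kcal/mol. With another functional, in electronic energy in the gas phase, the change from B3LYP-D3(BJ)/def2-SVP to M06-2X/def2-TZVP//B3LYP-D3(BJ)/def2-SVP raises the barrier, counted from the separated molecules, by 7.8 kcal/mol.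

That leaves the medium. What does acetonitrile do in its two models? In one model, going from the gas phase to a conductor-like polarizable continuum model of acetonitrile at B3LYP-D3(BJ)/def2-SVP, in electronic energy, raises the barrier, counted from the separated molecules, by 1.4 kcal/mol. In the other, going from the gas phase to the SMD (solvation model based on density) continuum model of acetonitrile at B3LYP-D3(BJ)/def2-SVP, in electronic energy, raises the barrier, counted from the separated molecules, by 1.3 kcal/mol. And toluene? Here too you have two models to look at. For one of them, going from the gas phase to a conductor-like polarizable continuum model of toluene at B3LYP-D3(BJ)/def2-SVP, in electronic energy, moves the barrier, counted from the separated molecules, by 0.8 kcal/mol, which counts as about the same. For its companion, going from the gas phase to the SMD (solvation model based on density) continuum model of toluene at B3LYP-D3(BJ)/def2-SVP, in electronic energy, raises the barrier, counted from the separated molecules, by 1.7 kcal/mol.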